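Start with the bonds to be made and broken, labelled on the reacting atoms in `C[C@@H:5]1[CH:1]=[CH:9][O:3]1>>C/[CH:5]=[CH:1]/[CH:9]=[O:3]`. As drawn, from left to right, this step is a four-electron ring opening of a 2H-oxete. O3-C5 breaks, and that is the one connection gone from the drawing; no pair of atoms is joined on the right that was unjoined on the left. C1-C5 rises to a double bond, O3-C9 rises to a double bond, and C9-C1 drops to a single bond. The reactant `C[C@@H:5]1[CH:1]=[CH:9][O:3]1` is a four-membered ring of one oxygen and three carbons, with one carbon-carbon double bond in the ring and a methyl group on the saturated ring carbon. The product `C/[CH:5]=[CH:1]/[CH:9]=[O:3]` is an open-chain aldehyde of four carbons. The methyl group sits on C5, a stereocentre as drawn on the left. On the right, that stereocentre is gone, and the double bond C1-C5 is drawn trans, with the methyl group and C9 on opposite sides. O3 is a ring oxygen between two carbons on the left and the carbonyl oxygen on C9 on the right. Each reaction energy is the difference between the reactant and the product, each at its lowest located minimum: what the product side has, less what the reactant side has; in this class one molecule becomes another; everything here is at B3LYP-D3(BJ)/def2-SVP in the gas phase, the geometries and harmonic frequencies too. This step's reaction energy: -29.5 kcal/mol in electronic energy, -30.4 kcal/mol with zero-point energy; the correction is -0.9 kcal/mol. Zero-point energy is what vibrations hold even at absolute zero; as many molecules leave as entered, and what changes is how stiff the vibrations are. Taking every class together, over 14,077 computed steps in which one molecule becomes another, none larger than 26 non-hydrogen atoms, the correction has a median of 0.0 kcal/mol, and four in five lie between -0.9 kcal/mol and +1.8 kcal/mol; for a step whose class is not counted, that gives: the electronic reaction energy as it stands, margin 1.8 kcal/mol. Set apart as this class, 319 counted steps show a median correction of -0.5 kcal/mol, with -0.9 kcal/mol to -0.2 kcal/mol for four in five; the step told here stands at the lower end of that range. With the class known, take 0.5 kcal/mol off a further step's electronic reaction energy to get the one with zero-point energy, with a margin of 0.4 kcal/mol, that range's farthest reach from its median; it is the correction's spread that the margin measures: how accurate the reaction energy is at this level is another matter. Here the rule by the count of molecules leaves -29.5 kcal/mol as it stands, and the calculation gives -30.4 kcal/mol: a gap of 0.9 kcal/mol, inside that rule's margin of 1.8 kcal/mol. With the class's median instead, -29.5 kcal/mol less 0.5 kcal/mol makes -30.0 kcal/mol, 0.4 kcal/mol away from the computed -30.4 kcal/mol, inside the class's margin of 0.4 kcal/mol; of the two the class's rule lands nearer.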